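Start with what is drawn. The diazo compound `C[C:8](C)=[N+:6]=[N-:9]` carries two methyl groups on C8, and C8 is joined through N6 to the terminal nitrogen N9. The alkene `C[C:2](CO)=[CH2:7]` has a bare methylene end, C7, while C2 bears a methyl group and a hydroxymethyl group. In the product `C[C:8]1(C)[N:6]=[N:9][CH2:7][C@:2]1(C)CO` these atoms sit in one ring. Two new bonds are needed: C8-C2 forms between the two carbons that carry all the substituents, and N9-C7 forms between the terminal nitrogen and the methylene end. C2-C7 drops to a single bond, and C8-N6 drops to a single bond as well. At the transition state the reacting atoms form a ring of five atoms.

How high is the climb to that saddle point? And from where is it counted, given that two molecules have to meet before anything happens? A convention comes before any number: energies are given in electronic energy at ωB97M-V/def2-TZVP//B3LYP-D3(BJ)/def2-SVP in the gas phase, unless something else is named, and a barrier is counted from the separated molecules. On that footing the calculation finds a 16.5 kcal/mol barrier in electronic energy above the separated molecules at ωB97M-V/def2-TZVP//B3LYP-D3(BJ)/def2-SVP in the gas phase.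

What does the same saddle point look like from the other starting point? There it shows a 21.9 kcal/mol barrier in electronic energy above the complex of the two partners at ωB97M-V/def2-TZVP//B3LYP-D3(BJ)/def2-SVP in the gas phase.

What do other methods make of the same structures? Here is the comparison: keeping the structures of the saddle point and of the minima on both sides as B3LYP-D3(BJ)/def2-SVP gave them, the barrier in electronic energy above the separated molecules in the gas phase is 12.5 kcal/mol at B3LYP-D3(BJ)/def2-SVP, 15.9 kcal/mol at B3LYP-D3(BJ)/def2-TZVP, 14.9 kcal/mol at PBE0-D3(BJ)/def2-TZVP, 16.1 kcal/mol at ωB97X-D/6-311+G(d,p) and 16.5 kcal/mol at ωB97M-V/def2-TZVP. Each of these can be held against the method that supplied the geometries. With the basis changed, set against B3LYP-D3(BJ)/def2-SVP, B3LYP-D3(BJ)/def2-TZVP//B3LYP-D3(BJ)/def2-SVP raises the barrier, counted from the separated molecules, by 3.5 kcal/mol, both in electronic energy in the gas phase. For another functional, set against B3LYP-D3(BJ)/def2-SVP, PBE0-D3(BJ)/def2-TZVP//B3LYP-D3(BJ)/def2-SVP raises the barrier, counted from the separated molecules, by 2.5 kcal/mol, both in electronic energy in the gas phase. For a third, set against B3LYP-D3(BJ)/def2-SVP, ωB97X-D/6-311+G(d,p)//B3LYP-D3(BJ)/def2-SVP raises the barrier, counted from the separated molecules, by 3.7 kcal/mol, both in electronic energy in the gas phase.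

How far apart do the two starting points lie at the geometry's own method? In the optimised structures, counted from the complex of the two partners the barrier in electronic energy at B3LYP-D3(BJ)/def2-SVP in the gas phase is 7.6 kcal/mol higher than counted from the separated molecules. The depth of the complex is no sharp number here: in a double-zeta basis close partners borrow each other's basis functions, and that lowers both the complex and the transition state by a few kcal/mol against the separated molecules.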